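`CC/[C:8]([CH+][CH:9]=[CH2:4])=[CH:5]\CC`

Ethyl groups sit on C5 and on its neighbour C8, while C4 is a methylene end with two hydrogens, in the reaction `CC/[C:8]([CH+][CH:9]=[CH2:4])=[CH:5]\CC>>CC[C:8]1=C[CH+:9][CH2:4][C@@H:5]1CC`. As drawn, from left to right, this step is a 4 pi electrocyclic ring closure of a pentadienyl cation. The reactant `CC/[C:8]([CH+][CH:9]=[CH2:4])=[CH:5]\CC` is an open chain of five carbon atoms, running from C4 through C9 and an unlabelled methine carbon to C8 and C5. Its two drawn double bonds are C4-C9 at one end of the chain and C8-C5 at the other, and the formal positive charge stands on the unlabelled carbon between C9 and C8. Each end of the chain is a carbon of a double bond, and each is joined to the charged carbon through one further carbon. C9 bears one hydrogen. C8 bears no hydrogen: its three neighbours are an ethyl group, the charged carbon and C5. C5 bears one hydrogen and the other ethyl group. The double bond C8-C5 is drawn with the two ethyl groups on the same side, which places the charged carbon opposite the ethyl group of C5. C4 and C5 are the two ends of the chain, so joining them closes a ring. C4-C5 is the new bond, C4-C9 drops to a single bond, and C8-C5 drops to a single bond. Reactant and product are isomers. The product `CC[C:8]1=C[CH+:9][CH2:4][C@@H:5]1CC` is a five-membered ring of carbon atoms. In it C5 is a stereocentre, C9 holds the formal positive charge, and C8 has a double bond to the unlabelled carbon. Gas phase, electronic energies, barriers from the reactant at its lowest located minimum; the geometries come from B3LYP-D3(BJ)/def2-SVP. This step's barrier reads 10.4 kcal/mol at B3LYP-D3(BJ)/def2-SVP and 10.8 kcal/mol at B3LYP-D3(BJ)/def2-TZVP, a move by +0.4 kcal/mol. That move has a median of 0.0 kcal/mol in its class (188 steps computed alike) and runs from -0.8 kcal/mol to +0.4 kcal/mol in eight of ten: this step lies at the upper edge of that span. Between B3LYP-D3(BJ)/def2-SVP and B3LYP-D3(BJ)/def2-TZVP the class's median move is small, 0.0 kcal/mol: on a next step of this class computed alike it is the allowance that counts: 0.8 kcal/mol around the barrier at B3LYP-D3(BJ)/def2-SVP with the median added, as in eight of ten or more of these steps. On this step itself 10.4 kcal/mol with the median added gives 10.4 kcal/mol, 0.4 kcal/mol from the 10.8 kcal/mol at B3LYP-D3(BJ)/def2-TZVP: within that allowance; without the median added the miss is 0.4 kcal/mol; this step is one of the 188 steps counted.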